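Student: If somebody sees only the drawn structures of this fragmentation, how close can they come to its transition state and its barrier?

Let us begin with what the forecaster could see, and what was hidden. Visible were the reactant `C[CH2:4][C:1](C)(N)[NH:2][N:3]=[CH2:9]`, the two products `[H]/[N:2]=[N:3]/[CH3:9]` and `C/[CH:4]=[C:1](\C)N`, and the list of bonds that change. Hidden was every number of the calculation. From the drawing anyone can follow the chain: H4 sits on C4, C4 is joined to C1, C1 to N2, N2 to N3, and N3 carries a double bond to the methylene carbon C9. C9-H4 forms. H4-C4 breaks, and N2-C1 breaks as well. The reacting atoms close a ring of six atoms at the transition state. C1 also bears an amino group and a methyl group.

The forecaster reasoned that the lone pair of the amino group on C1 could push electron density toward C1 as N2 leaves, and that this should weaken the bond from C1 to N2. It reasoned that the same amino group would stabilise the double bond growing between C1 and C4. From both effects it expected a considerably stretched N2-C1 at the transition state, with H4 pictured roughly midway between its two carbons and the new bond to C9 expected to be still stretched beyond a normal carbon-hydrogen length. The forecaster thought that bond making and bond breaking would balance and that the reaction should be close to thermoneutral, so it expected a central transition state. For the barrier, the forecaster argued that breaking a strong carbon-hydrogen bond should be costly, but that the weak bond at C1 and the stabilised products should bring the cost down.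

Now to the optimised saddle point, starting with the migrating hydrogen. It has left an H4-C4 distance of 1.10 Å at the reactant end of the path and stands at an H4-C4 distance of 1.34 Å at the transition state. On its other side the geometry shows a C9-H4 distance of 1.44 Å. The forecast of 1.42 Å for C9-H4 was 0.02 Å too short, which counts as a hit.

The heavy-atom bond comes next. It starts from an N2-C1 distance of 1.49 Å at the reactant end of the path, and at the saddle point the structure has an N2-C1 distance of 2.38 Å at the transition state. For this distance, the forecast of 2.02 Å for N2-C1 was 0.36 Å too short.

How far have the bonds come? A word on definitions: charges are IAO charges and bond orders are Wiberg bond orders in the IAO basis. By that count, N2-C1 has covered 76% of the way to its product bond order at the transition state, while C9-H4 has covered 44% of the way to its product bond order and H4-C4 has covered 49% of the way to its product bond order. Over the set, the three forming and breaking bonds have made 56% of their change in bond order on average. On the place of the saddle point along the path, the blind forecast that the transition state would be central holds: this is a central transition state.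

What remains is the height. As a convention, the level is B3LYP-D3(BJ)/def2-SVP in the gas phase and the energies are given in electronic energy, unless something else is named; a barrier is counted from the minimum at the reactant end of the path. Single points on the same geometries yield a barrier of 50.4 kcal/mol in electronic energy above the minimum at the reactant end of the path at M06-2X/def2-TZVP//B3LYP-D3(BJ)/def2-SVP in the gas phase. Another functional yields a barrier of 50.0 kcal/mol in electronic energy above the minimum at the reactant end of the path at ωB97M-V/def2-TZVP//B3LYP-D3(BJ)/def2-SVP in the gas phase. The calculation at the geometry's own level finds a barrier of 44.6 kcal/mol in electronic energy above the minimum at the reactant end of the path at B3LYP-D3(BJ)/def2-SVP in the gas phase. The blind forecast of 34.0 kcal/mol for the barrier in electronic energy above the minimum at the reactant end of the path at B3LYP-D3(BJ)/def2-SVP in the gas phase was 10.6 kcal/mol too low.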